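Of the two ways in which `[CH2-][N+]#Cc1ccccc1` can add across the carbon-carbon double bond of `C=CC(N)=O`, which has the lower barrier in the calculation, and how do the two transition states compare?

Begin with the labelled structures, `c1ccc([C:9]#[N+:7][CH2-:6])cc1` and `NC(=O)[CH:3]=[CH2:8]`. In the phenyl-bearing molecule the phenyl ring sits on C9, and C9 is bonded to N7, which carries the formal positive charge. N7 is bonded in turn to C6, a methylene end with the formal negative charge and no group other than its hydrogens. In the amide-bearing molecule the amide group sits on C3, and C3 is double-bonded to C8, a methylene end with no substituent. C9 and C6 are the two ends of one partner, C3 and C8 the two ends of the other, and these ends can pair in two ways.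

C9, the substituted carbon, can go to C8, the unsubstituted carbon. Then C9-C8 and C6-C3 form, as in `c1ccc([C:9]#[N+:7][CH2-:6])cc1.NC(=O)[CH:3]=[CH2:8]>>NC(=O)[C@@H:3]1[CH2:6][N:7]=[C:9](c2ccccc2)[CH2:8]1`, and the product is `NC(=O)[C@@H:3]1[CH2:6][N:7]=[C:9](c2ccccc2)[CH2:8]1`. This is the substituted carbon at unsubstituted carbon path. Or C9 can go to C3, the substituted carbon of the partner. Then C9-C3 and C6-C8 form, and the product is `NC(=O)[C@@H:3]1[CH2:8][CH2:6][N:7]=[C:9]1c1ccccc1`. This is the substituted carbon at substituted carbon path. On each path C3-C8 drops to a single bond and C9-N7 drops from a triple to a double bond. Each product is a five-membered ring holding one nitrogen. C9 and C3 are separated by C8 in one product and bonded directly in the other.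

Three things are open. How long are the forming bonds at each transition state? Which path has the lower barrier, and by how much? Do the two products differ in reaction energy?

Take the substituted carbon at unsubstituted carbon path, with its pair C9-C8 and C6-C3. Which of these two is the shorter at the saddle point? In the optimised structure, C9-C8 at the transition state of the substituted carbon at unsubstituted carbon path, 2.36 Å, is shorter than C6-C3, 2.74 Å. Now the substituted carbon at substituted carbon path, with its pair C9-C3 and C6-C8. Which bond of that pair is the shorter? The calculation finds that C9-C3 at the transition state of the substituted carbon at substituted carbon path, 2.53 Å, is longer than C6-C8, 2.41 Å.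

Next come the energies. Unless something else is named, an energy here is an electronic energy at ωB97M-V/def2-TZVP on geometries from B3LYP-D3(BJ)/def2-SVP in the gas phase, and a barrier is counted from the separated molecules. On the computed barriers, from the substituted carbon at unsubstituted carbon path to the substituted carbon at substituted carbon path the barrier in electronic energy above the separated molecules at ωB97M-V/def2-TZVP//B3LYP-D3(BJ)/def2-SVP in the gas phase goes up by 1.4 kcal/mol, from -0.6 kcal/mol to 0.8 kcal/mol. The verdict on the fork is plain: the substituted carbon at unsubstituted carbon path is favoured over the substituted carbon at substituted carbon path, of the paths computed.

What sets the two transition states apart? Progress of the bonds is the next question, and by bond order is meant the Wiberg bond order in the IAO basis, at B3LYP-D3(BJ)/def2-SVP. Where do the saddle points stand along their paths? In the calculation, the transition state is early in both paths. How far have the forming bonds come, and how evenly? Computed for both saddle points, the two paths are about the same in the mean share of their change in bond order that the two forming bonds have made and the synchronicity, all at the transition state. What differs between the two structures is the pairing of the ends: C9-C8 with C6-C3 on one path, C9-C3 with C6-C8 on the other.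

Do the two products stand apart in energy? As computed, the reaction energy in electronic energy between the separate, relaxed molecules of the two sides at ωB97M-V/def2-TZVP//B3LYP-D3(BJ)/def2-SVP in the gas phase on the substituted carbon at unsubstituted carbon path, -78.7 kcal/mol, and that on the substituted carbon at substituted carbon path, -78.7 kcal/mol, are about the same.

One comparison remains, on the two barriers at the level of the geometries. As the calculation has it, the barrier in electronic energy above the separated molecules at B3LYP-D3(BJ)/def2-SVP in the gas phase on the substituted carbon at unsubstituted carbon path, -3.4 kcal/mol, and that on the substituted carbon at substituted carbon path, -3.3 kcal/mol, are about the same.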